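Student: How high is the barrier when `C=CC(C)CCN` falls apart into `C/C=C\C` and `C=CN`, and what does the saddle point look like?

Tutor: Let us take it in the way a forecaster had to take it. The forecaster could see the drawn structures, the list of bonds that change, and what was being asked. It could see no energy, no length and no bond order from any calculation.

Here is the reaction with labels on the reacting atoms: `C[CH:6]([CH:4]=[CH2:9])[CH2:7][CH2:5]N>>C/[CH:6]=[CH:4]\[CH3:9].N[CH:5]=[CH2:7]`. Read it off slowly. C5 carries the amino group and the hydrogen H5. C5 is bonded to C7, C7 to C6, and C6 bears a methyl group and the vinyl group made of C4 and C9. Between the reactant and the products, C9-H5 forms, H5-C5 breaks and C6-C7 breaks. The double bond drawn between C9 and C4 in the reactant is drawn between C6 and C4 in the butene product, and C5-C7 rises to a double bond in the second product. The reacting atoms H5, C5, C7, C6, C4 and C9 make a ring of six atoms at the saddle point.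

Now the reasoning from the structures alone. The forecaster reasoned that the nitrogen lone pair next to C5 should weaken the bond to H5 and stabilise C5 as that hydrogen departs. It reasoned that the amino group would also stabilise the product that keeps it. The forecaster thought that the methyl group on C6 should ease the loss of the carbon-carbon bond there. Both groups were expected to bring the barrier below that of a plain hydrocarbon of the same kind. The forecaster held that the barrier should still stay high, because it judged that a carbon-carbon single bond is given up and that the step would cost energy overall. On the look of the transition state, the forecaster argued that an energy-costing step should put it past the middle, but that the amino group would pull the hydrogen transfer back toward balance. It therefore expected a central transition state. The hydrogen was expected to sit a little closer to C5 than to C9, so that the forming bond would be the longer of the two.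

Next, what the calculation gives for the geometry. The saddle point shows C9-H5 at 1.35 Å and H5-C5 at 1.43 Å and C6-C7 at 2.14 Å at the transition state. For the two bonds to the hydrogen, H5-C5 at the transition state, 1.43 Å, is longer than C9-H5, 1.35 Å. So the forecaster's guess that the hydrogen would sit closer to C5 than to C9 did not hold.

For how far each bond has changed we need a definition: by bond order is meant the Wiberg bond order in the IAO basis, by charge the IAO charge, at B3LYP-D3(BJ)/def2-SVP on the data set's geometries. With that in hand, C9-H5 stands at 51% of its change in bond order at the transition state, and H5-C5 stands at 55% of its change in bond order. For the carbon-carbon bond, C6-C7 stands at 54% of its change in bond order. The calculation also gives a synchronicity of 0.98 at the transition state.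

Now the energies, and a word on the convention: barriers are counted from the reactant as the data set optimised it on its own; unless something else is named they are given in electronic energy, in the gas phase, at B3LYP-D3/TZVP. The energies are the RGD1 data set's own, at B3LYP-D3/TZVP; the set assigned the saddle point to this reaction with a trained classifier and reports no path followed from it at a DFT level; bond orders and charges are ours, at B3LYP-D3(BJ)/def2-SVP on the data set's geometries. For the forward step the calculation gives a barrier of 55.3 kcal/mol in electronic energy at B3LYP-D3/TZVP in the gas phase (above the reactant as the data set optimised it on its own). Between the two sides it gives a reaction energy of 13.9 kcal/mol in electronic energy at B3LYP-D3/TZVP in the gas phase (between the molecules of the two sides, each as the data set optimised it on its own). For the way back, the two products joining again, it gives a reverse barrier of 41.4 kcal/mol in electronic energy at B3LYP-D3/TZVP in the gas phase (above the separate products, each as the data set optimised it on its own).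

That leaves the verdicts, item by item. On the height: the blind forecast of 48.0 kcal/mol for the barrier in electronic energy at B3LYP-D3/TZVP in the gas phase (above the reactant as the data set optimised it on its own) came out 7.3 kcal/mol too low. On the look of the saddle point: the blind forecast that the transition state would be central holds: the transition state is central. On the forming bond to hydrogen: the blind forecast of 1.42 Å for C9-H5 at the transition state came out 0.07 Å too long, which counts as a hit. On the breaking bond to hydrogen: the forecast of 1.38 Å for H5-C5 came out 0.05 Å too short, which counts as a hit.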